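`[N-:1]=[N+:9]=[O:8].C1C[CH:6]=[C:4](C2OCCO2)C1`

Five atoms make up the ring in which the bonds change: O8, N9 and N1 from one molecule, C4 and C6 from the other. What has to be known about that ring begins with the two molecules. One is `[N-:1]=[N+:9]=[O:8]`, with N1 at one end, O8 at the other and N9 in the middle. The other is `C1C[CH:6]=[C:4](C2OCCO2)C1`, where C6 and C4 share the double bond. C6 carries a hydrogen, and C4 carries the ring substituent with its two oxygens. The two carbons are unlike, and the two ends of the chain are unlike as well. That leaves two ways to close the ring.

Path 1 is drawn as `[N-:1]=[N+:9]=[O:8].C1C[CH:6]=[C:4](C2OCCO2)C1>>C1C[C@@H:6]2[O:8][N:9]=[N:1][C@:4]2(C2OCCO2)C1`: O8-C6 forms and N1-C4 forms. Path 2 is drawn as `[N-:1]=[N+:9]=[O:8].C1C[CH:6]=[C:4](C2OCCO2)C1>>C1C[C@H:6]2[N:1]=[N:9][O:8][C@@:4]2(C2OCCO2)C1`: O8-C4 forms and N1-C6 forms. On both paths the carbon-carbon double bond drops to a single bond, and O8-N9 drops to a single bond too. The drawing settles which atoms join, and it leaves three things open. How far have the new bonds come at each transition state? How high is each barrier? And does anything in the numbers set the two paths apart?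

Start with the distances, the plainest thing to ask of a structure. Path 1 shows 2.12 Å for O8-C6 and 2.04 Å for N1-C4 at the transition state of path 1. A distance gives the separation of two atoms, and a sceptic wants a measure of how far each bond has changed as well. For that, bond orders are Wiberg bond orders in the IAO basis, at B3LYP-D3(BJ)/def2-SVP. On average the two forming bonds stand at 38% of their change in bond order at the transition state of path 1.

Now swap the ends, with O8 going to C4 and N1 going to C6. Path 2 shows 2.13 Å for O8-C4 and 2.02 Å for N1-C6 at the transition state of path 2. On average the two forming bonds stand at 37% of their change in bond order.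

These are geometries, and they carry no height. What does it take to reach them? What follows is electronic energy at ωB97M-V/def2-TZVP on geometries from B3LYP-D3(BJ)/def2-SVP in the gas phase, with each barrier counted from the separated molecules, wherever nothing else is named. Set side by side, the barrier in electronic energy above the separated molecules at ωB97M-V/def2-TZVP//B3LYP-D3(BJ)/def2-SVP in the gas phase on path 1, 26.0 kcal/mol, and that on path 2, 25.8 kcal/mol, are about the same. The gap itself needs stating: the barrier in electronic energy above the separated molecules at ωB97M-V/def2-TZVP//B3LYP-D3(BJ)/def2-SVP in the gas phase of path 2 and that of path 1 lie 0.2 kcal/mol apart, which counts as about the same. On that evidence, path 2 and path 1 lie too close to name a winner.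

What remains to ask of the transition states themselves? Their place along the path comes next, and the calculation is plain on it: the transition state is early in both paths. How evenly do the two forming bonds move? Here the synchronicity at the transition state of path 1, 0.90, is larger than that at the transition state of path 2, 0.84.

And the ends of the paths? Path 1 closes to `C1C[C@@H]2ON=N[C@]2(C2OCCO2)C1`, and path 2 closes to `C1C[C@H]2N=NO[C@@]2(C2OCCO2)C1`. For these two products, the reaction energy in electronic energy between the separate, relaxed molecules of the two sides at ωB97M-V/def2-TZVP//B3LYP-D3(BJ)/def2-SVP in the gas phase on path 1, -18.3 kcal/mol, and that on path 2, -18.7 kcal/mol, are about the same.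

One check is left: the energies from the level that supplied the geometries. There, the barrier in electronic energy above the separated molecules at B3LYP-D3(BJ)/def2-SVP in the gas phase on path 1, 20.2 kcal/mol, and that on path 2, 20.0 kcal/mol, are about the same.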